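A forecaster got the drawn structures and the list of bonds that change, and nothing else. It saw no energy, no length and no charge from the calculation. The drawing is this: `CC(=O)/[CH:4]=[N+:2](\C)[CH2-:6].O=C[CH:8]=[CH2:1]>>CC(=O)[C@H:4]1[N:2](C)[CH2:6][C@@H:8](C=O)[CH2:1]1`.

The step drawn here, read from left to right, is a 1,3-dipolar cycloaddition of an azomethine ylide to an alkene.

Here partner A is `[CH2-:6]/[N+:2](C)=[CH:4]/C(C)=O`, which bears N2, C4 and C6, and partner B is `[CH2:1]=[CH:8]C=O`, which bears C1 and C8. Reading the drawing, C4 carries the acetyl group and C6 is a bare methylene end, with N2 between them and a methyl group on N2. On partner B the formyl group stands on C8, and C1 is the terminal methylene carbon. C4-C1 and C6-C8 are the two new bonds. The product ring has five atoms, one of them nitrogen.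

The forecaster reasoned that the acetyl group would pull charge away from partner A and temper it as a nucleophile. It reasoned that C6 would be the more nucleophilic end (probably a mistake, since in such an ylide that end is usually the acyl-bearing carbon, here C4), and that C1 would be the electrophilic site of partner B. From its premise about C6, the forecaster concluded that this pairing would be a poor electronic match, and that the mismatch should raise the barrier somewhat. The forecaster guessed a figure for the barrier from a stabilized partner A meeting a good alkene. It expected C4-C1 to be the shorter of the forming bonds and C6-C8 the longer. The forecaster reasoned that two weak pi bonds would turn into two strong sigma bonds with energy to spare, so the transition state should lie early.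

Now to the calculation. It locates a saddle point of endo shape with a single imaginary frequency of 285i cm-1, and the path runs in one stage.

How high is the step? Unless the sentence names something else, read every energy as electronic energy at ωB97X-D/def2-TZVP on geometries from B3LYP-D3(BJ)/def2-SVP in the gas phase and every barrier as measured from the separated molecules. The first figure to take is a 4.7 kcal/mol barrier in electronic energy above the complex of the two partners at ωB97X-D/def2-TZVP//B3LYP-D3(BJ)/def2-SVP in the gas phase. A second method returns a 2.7 kcal/mol barrier in electronic energy above the separated molecules at B3LYP/6-31G(d)//B3LYP-D3(BJ)/def2-SVP in the gas phase. The figure for the main method comes to a -1.5 kcal/mol barrier in electronic energy above the separated molecules at ωB97X-D/def2-TZVP//B3LYP-D3(BJ)/def2-SVP in the gas phase. The blind forecast of 10.5 kcal/mol for the barrier in electronic energy above the separated molecules at ωB97X-D/def2-TZVP//B3LYP-D3(BJ)/def2-SVP in the gas phase came out 12.0 kcal/mol too high. The minus sign means that the saddle point lies below the separated molecules, which first bind to a complex 6.2 kcal/mol below them. Across the whole step, the calculation has a -58.2 kcal/mol reaction energy in electronic energy between the separate, relaxed molecules of the two sides at ωB97X-D/def2-TZVP//B3LYP-D3(BJ)/def2-SVP in the gas phase.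

Getting the two partners into shape has a price. The electronic distortion energy of partner B at B3LYP-D3(BJ)/def2-SVP in the gas phase, 5.6 kcal/mol, is smaller than that of partner A, 8.6 kcal/mol. Set against that stands an electronic interaction energy of -19.8 kcal/mol between the two distorted partners at the transition state at B3LYP-D3(BJ)/def2-SVP in the gas phase. The orbitals of the two partners come next. The gap from the HOMO of partner B to the LUMO of partner A at B3LYP-D3(BJ)/def2-SVP, 5.7 eV, is larger than the gap from the HOMO of partner A to the LUMO of partner B at B3LYP-D3(BJ)/def2-SVP, 3.3 eV.

Then the geometry, one new bond at a time. The optimised structure has C4-C1 at 2.26 Å at the transition state. The forecast of 2.22 Å for C4-C1 came out 0.04 Å too short, which counts as a hit. At the other end of the partners, the saddle point has C6-C8 at 2.46 Å. The forecast of 2.42 Å for C6-C8 came out 0.04 Å too short, which counts as a hit. The path ends with C4-C1 at 1.56 Å at the product end of the path and C6-C8 at 1.56 Å.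

How far have the bonds come at the saddle point? The charges are IAO charges and the bond orders are of Wiberg's kind, in the IAO basis, at B3LYP-D3(BJ)/def2-SVP. The new bonds carry a bond order of 0.35 for C4-C1 at the transition state and a bond order of 0.23 for C6-C8. Inside the partners, the calculation has a bond order of 1.52 for C1-C8 and a bond order of 1.43 for C6-N2. Partner A has given up 0.22 e of charge at the transition state, and partner B has taken up 0.22 e of charge at the transition state. C4-C1 has made 31% of its change in bond order at the transition state, and C6-C8 has made 20% of its change in bond order. On average the two forming bonds stand at 25% of their change in bond order. The blind forecast that the transition state would be early holds: the saddle point is early.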